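Which path has the lower barrier when this sulfonyl diene meets the anhydride, exo or endo?

Let us start from what is drawn and take the molecules one at a time. The first is the diene `CS(=O)(=O)/[CH:8]=[CH:4]/[CH:3]=[CH2:1]`. Its four-carbon chain runs C8, C4, C3, C1, with double bonds at C4-C8 and C1-C3 and a single bond at C3-C4 between them. A methylsulfonyl group stands on C8, while C1 is a plain methylene end. The second molecule is `O=C1OC(=O)[CH:5]=[CH:7]1`, a five-membered anhydride ring. Its C5 and C7 carry one hydrogen each and are joined by a double bond, and each of them stands next to a carbonyl group.

Put the two molecules together and you have the reaction `CS(=O)(=O)/[CH:8]=[CH:4]/[CH:3]=[CH2:1].O=C1OC(=O)[CH:5]=[CH:7]1>>CS(=O)(=O)[C@H:8]1[CH:4]=[CH:3][CH2:1][C@@H:7]2C(=O)OC(=O)[C@H:5]12`. Two bonds form, C1-C7 and C8-C5, and the new six-membered ring holds C1, C3, C4, C8, C5 and C7. C3-C4 rises to a double bond, while C1-C3, C4-C8 and C7-C5 each drop to a single bond.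

So where is the fork? Both paths change exactly these bonds, and they go by two different names, exo and endo. The exo path ends in `CS(=O)(=O)[C@H:8]1[CH:4]=[CH:3][CH2:1][C@@H:7]2C(=O)OC(=O)[C@@H:5]21` and the endo path ends in `CS(=O)(=O)[C@H:8]1[CH:4]=[CH:3][CH2:1][C@H:7]2C(=O)OC(=O)[C@H:5]21`. Compare the two drawings and you will see that they differ in the configuration at C5 and C7.

Before any numbers, here is what a forecaster expected from the structures alone. The forecaster expected that the endo path would have the lower barrier. It reasoned that the anhydride carbonyl groups would gain from lying close to the developing pi system of the diene. The forecaster argued that the compact endo arrangement would also have the greater contact area. The forecaster thought that the sulfonyl group would drain electron density from the diene, and that this would trim the endo advantage. The forecaster judged that the sulfonyl oxygens might feel some repulsion from the anhydride oxygen. It reasoned that the outside position of the sulfonyl group should leave the endo preference standing. The forecaster also guessed a figure for the gap between the two paths.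

Energies are given in electronic energy at ωB97M-V/def2-TZVP//B3LYP-D3(BJ)/def2-SVP in the gas phase, unless something else is named, and a barrier is counted from the separated molecules. Concerning the computed barriers, the blind forecast that the endo path would have the lower barrier holds: the barrier in electronic energy above the separated molecules at ωB97M-V/def2-TZVP//B3LYP-D3(BJ)/def2-SVP in the gas phase on the exo path, 16.8 kcal/mol, is higher than that on the endo path, 14.8 kcal/mol. The blind forecast of 1.5 kcal/mol for the gap by which the endo path would lie below the other, both barriers taken in electronic energy above the separated molecules at ωB97M-V/def2-TZVP//B3LYP-D3(BJ)/def2-SVP in the gas phase, came out 0.5 kcal/mol too small, which counts as a hit.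

In the calculation, the barrier in electronic energy above the separated molecules at ωB97M-V/def2-TZVP//B3LYP-D3(BJ)/def2-SVP in the gas phase of the endo path lies 2.0 kcal/mol below that of the exo path. The endo path is favoured over the exo path, of the paths computed.

Now let us look inside the transition states. On each path the reacting atoms form a ring of six atoms, and the shape is exo on one path and endo on the other. The charges are IAO charges and the bond orders are of Wiberg's kind, in the IAO basis, at B3LYP-D3(BJ)/def2-SVP. The transition state is early in both paths. The exo structure shows a synchronicity of 0.94 at the exo transition state, and at the exo transition state, C1-C7 and C8-C5 are about equally far along. The endo structure has a synchronicity of 0.99 at the endo transition state, and C1-C7 and C8-C5 are about equally far along at the endo transition state. Set the two transition states side by side and the two paths are about the same in the mean share of their change in bond order that the two forming bonds have made, the charge on C1, the charge on C8, the charge on C7 and the charge on C5, all at the transition state.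

Turning from the transition states to the products, the reaction energy in electronic energy between the separate, relaxed molecules of the two sides at ωB97M-V/def2-TZVP//B3LYP-D3(BJ)/def2-SVP in the gas phase on the exo path, -49.2 kcal/mol, is lower than that on the endo path, -46.2 kcal/mol. For these two paths once more, the barrier in electronic energy above the separated molecules at B3LYP-D3(BJ)/def2-SVP in the gas phase on the endo path, 5.3 kcal/mol, is lower than that on the exo path, 6.8 kcal/mol.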